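`CS[c:1]1o[cH:2][cH:7][cH:9]1.N#C[C:5]#[C:6]C#N`

A methylthio group sits on C1 of the furan `CS[c:1]1o[cH:2][cH:7][cH:9]1`, right beside the ring oxygen, and C2, on the other side of that oxygen, bears a hydrogen. Each alkyne carbon of `N#C[C:5]#[C:6]C#N`, C5 and C6, bears a cyano group. The product side holds one molecule, `CS[C@@:1]12O[C@@H:2]([CH:7]=[CH:9]1)[C:6](C#N)=[C:5]2C#N`.

The step drawn here, read from left to right, is a Diels-Alder reaction with an alkyne as the dienophile.

What is the product? It has a six-membered carbon ring made up of C1, C5, C6, C2, C7 and C9, and the oxygen forms a bridge across that ring between C1 and C2.

Which bonds are new, and which are gone? C1-C5 and C2-C6 are the two new bonds, each joining a furan carbon to an alkyne carbon. No bond is lost outright.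

Which bonds differ in order as drawn? C5-C6, a triple bond in the alkyne, drops to a double bond. C1-C9 and C7-C2 each drop to a single bond, and C9-C7 rises to a double bond.

What stands at the furan's reacting atoms in the product? C1 is bound to sulfur, oxygen, C9 and C5. C2 is bound to hydrogen, oxygen, C7 and C6.

Electronic energies in the gas phase are used throughout; reaction energies are differences between the separate, relaxed molecules of the two sides; both levels are run on one set of geometries, from B3LYP-D3(BJ)/def2-SVP.

For this step the calculation gives a reaction energy of -16.5 kcal/mol at M06-2X/def2-TZVP and of -22.4 kcal/mol at ωB97M-V/def2-TZVP; that is a shift of -5.9 kcal/mol.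

Over 121 counted steps of this class, shifts run from -5.1 kcal/mol to -3.3 kcal/mol in eight cases of ten, with a median of -4.1 kcal/mol; among those counted, this step lies under that span.

For a further step in this class, the estimate of the reaction energy at ωB97M-V/def2-TZVP is the value at M06-2X/def2-TZVP less 4.1 kcal/mol; 1.0 kcal/mol is the margin, as far as that span reaches from the median; such a margin covers the move from one level to the other and says nothing of the error left at the second.

For this step the rule yields -16.5 kcal/mol less 4.1 kcal/mol, that is -20.6 kcal/mol, where ωB97M-V/def2-TZVP gives -22.4 kcal/mol; the difference, 1.8 kcal/mol, is outside the margin.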